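What can be said about the barrier of a hydrogen shift before anything is computed for the molecule itself? The starting point is the drawing. The reactant `C#C[C@@H]1[NH:2][CH2:4]1` is a ring of three atoms, two carbons and one nitrogen. One ring carbon carries an ethynyl group; the other ring carbon is C4, a methylene carbon bonded directly to the ring nitrogen N2. The product `C#C[C@@H]1[NH2+:2][CH-:4]1` keeps the same skeleton, but H4 now sits on nitrogen. N2 bears two hydrogens and a formal positive charge, while C4 keeps one hydrogen and bears a formal negative charge. Two bonds change: C4-H4 breaks and N2-H4 forms. The hydrogen moves between two atoms that are themselves bonded, so the reacting atoms N2, C4 and H4 close a ring of three atoms at the transition state. The ethynyl group and the carbon that bears it are drawn alike on both sides of the arrow.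

A molecule that has yet to be treated can be placed among reactions with the same bond changes. What do the members share?

The members of the class share this much: N2-H4 forms, and C4-H4 breaks, from one reactant molecule, in the data set of Grambow, Pattanaik and Green, computed anew at B3LYP-D3(BJ)/def2-SVP. Nothing else is shared by rule. The numbers of the class are counted over 52 of the reactions of this class from the data set of Grambow, Pattanaik and Green that we have computed anew, drawn by lot, each with a path of our own that joins its two ends.

Geometry comes before energy. How far apart are the moving hydrogen and its two partners at saddle points of this kind? For the breaking bond the spread runs from a 10th-percentile C4-H4 length of 1.35 Å at the transition states of the class to a 90th-percentile C4-H4 length of 1.60 Å. For the forming bond the statistics include a 10th-percentile N2-H4 length of 1.14 Å. From these statistics a length can be proposed for the present case. For the forming bond, the class card's estimate of 1.19 Å for N2-H4 at the transition state, made without this reaction, came out 0.02 Å too long. For the breaking bond, the class card's estimate of 1.39 Å for C4-H4 at the transition state, made without this reaction, came out exactly right. The optimised saddle point of this reaction has lengths of 1.17 Å for N2-H4 and 1.39 Å for C4-H4 at the transition state. As for its place along the path, the saddle point is late.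

The energies need a convention, which is stated once: barriers are counted from the minimum at the reactant end of the path; unless something else is named they are given in electronic energy, in the gas phase, at ωB97M-V/def2-TZVP//B3LYP-D3(BJ)/def2-SVP. How high do barriers of this bond pattern lie? The anchor is a median barrier of the class of 75.6 kcal/mol in electronic energy above the minimum at the reactant end of the path. The distribution is further marked by a 90th-percentile barrier of the class of 88.1 kcal/mol. For the separation between the two ends of the path, the statistics give a median reaction energy of the class of 49.7 kcal/mol in electronic energy. How reliable is a median as a forecast for a single reaction? The test over the counted reactions yields a mean absolute error of 7.1 kcal/mol for the card's own estimate of the barrier in electronic energy (the median of the other members), each member left out in turn. Applied to the ethynyl-substituted ring drawn above, the class card's estimate of 75.7 kcal/mol for the barrier in electronic energy above the minimum at the reactant end of the path at ωB97M-V/def2-TZVP//B3LYP-D3(BJ)/def2-SVP in the gas phase, made without this reaction, came out 7.3 kcal/mol too high. The product minimum, with its separated formal charges, is linked to the reactant minimum by a reaction energy of 52.0 kcal/mol in electronic energy between the minima at the two ends of the path at ωB97M-V/def2-TZVP//B3LYP-D3(BJ)/def2-SVP in the gas phase. For the climb itself, the calculation on this molecule finds a barrier of 68.4 kcal/mol in electronic energy above the minimum at the reactant end of the path at ωB97M-V/def2-TZVP//B3LYP-D3(BJ)/def2-SVP in the gas phase.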